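A: Take the step as drawn: `C/[CH:2]=[CH:5]/[CH2:6][O:8]/[CH:1]=[CH:4]/c1cccc(Cl)c1>>C[C@H:2]([CH:5]=[CH2:6])[C@H:4](c1cccc(Cl)c1)[CH:1]=[O:8]`. C4 carries a phenyl ring with a chlorine on it, and that chlorine stands meta to the ring carbon bound to C4. C4 is double-bonded to C1, and C1 is bound to O8. C2 carries a methyl group and is double-bonded to C5. C6 is a methylene group joined to C5 and O8.

B: Which bonds must change to reach the right-hand side?

A: C4-C2 forms and O8-C6 breaks. C1-O8 and C6-C5 each rise to a double bond. C4-C1 and C5-C2 each drop to a single bond. On the right, C1 is an aldehyde carbon, and C5 and C6 make up a terminal vinyl group. The reacting atoms form a ring of six atoms, and the transition state is a chair.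

A: The step drawn here, read from left to right, is a Claisen-type [3,3]-sigmatropic rearrangement of an allyl vinyl or allyl aryl ether, sulfide or amine.

B: What would one expect from the structures alone?

A: The forecaster reasoned that the aryl group on C4 would spread out the character developing there as the new bond forms. That should lower the barrier, and it should also let C4-C2 run slightly ahead of O8-C6. The forecaster argued that the strong carbonyl bond would make the step exothermic, and that this would push the transition state early. The forecaster pictured a concerted path in one stage.

B: On what footing do the numbers stand?

A: Unless something else is named, barriers are counted from the minimum at the reactant end of the path and given in electronic energy, in the gas phase, at B3LYP-D3(BJ)/def2-SVP. By bond order is meant the Wiberg bond order in the IAO basis.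

B: Where does the transition state lie?

A: The transition state lies at 40% of the stretch of the path in which the bonds change. On its character, the blind forecast that the transition state would be early does not hold: early or late is judged here by the bond orders: on average the two forming and breaking bonds have come 45% of their way at the transition state (early under 40%, late over 60%), which makes it central; the place on the way, in per cent of the stretch, is a second measure.

B: What do C4-C2 and O8-C6 look like at that point?

A: At 40% of the stretch of the path in which the bonds change, the electronic energy at B3LYP-D3(BJ)/def2-SVP in the gas phase is 23.7 kcal/mol above the minimum at the reactant end of the path, with C4-C2 at 2.44 Å (bond order 0.26), O8-C6 at 2.03 Å (0.34).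

B: How high is the barrier?

A: The calculation gives a barrier that comes to 29.5 kcal/mol in electronic energy above the minimum at the reactant end of the path at ωB97M-V/def2-TZVP//B3LYP-D3(BJ)/def2-SVP in the gas phase. Beside it stands a barrier that comes to 23.7 kcal/mol in electronic energy above the minimum at the reactant end of the path at B3LYP-D3(BJ)/def2-SVP in the gas phase. The blind forecast of 25.0 kcal/mol for the barrier in electronic energy above the minimum at the reactant end of the path at B3LYP-D3(BJ)/def2-SVP in the gas phase was 1.3 kcal/mol too high, which counts as a hit.

B: How many stages does the path run in?

A: The blind forecast that the path would run in one stage holds: the path runs in one stage.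

B: Do the two bonds change together or one after the other?

A: The forecast that C4-C2 would change before O8-C6 along the path does not hold: along the path C4-C2 lags behind O8-C6. O8-C6 is half changed at 32% of the stretch of the path in which the bonds change, and C4-C2 is half changed at 60% of that stretch.

B: Further on, where do C4-C2 and O8-C6 stand?

A: At 96% of the stretch of the path in which the bonds change, the electronic energy at B3LYP-D3(BJ)/def2-SVP in the gas phase is 1.3 kcal/mol above the minimum at the reactant end of the path, with C4-C2 at 1.70 Å (bond order 0.86), O8-C6 at 2.54 Å (0.03). The point at 96% of that stretch is not the path's end: its energy stands 11.4 kcal/mol above the minimum at the product end of the path. The step has a -10.1 kcal/mol reaction energy in electronic energy between the minima at the two ends of the path at B3LYP-D3(BJ)/def2-SVP in the gas phase.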